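`c1cc([C:4](c2ccoc2)=[O+:5][O-:2])co1.C[NH:7]C`

Step notes, for later. Two furan rings sit on C4, each joined through a ring carbon one atom removed from the ring oxygen, and two methyl groups sit on N7: `c1cc([C:4](c2ccoc2)=[O+:5][O-:2])co1.C[NH:7]C>>C[N:7](C)[C:4](c1ccoc1)(c1ccoc1)[O:5][OH:2]`. The step drawn here, read from left to right, is an addition of an N-H bond across a carbonyl oxide.

Left side, two molecules. One is `[O-:2][O+:5]=[C:4](c1ccoc1)c1ccoc1`: C4 has the two furan rings and a double bond to O5, and O5 carries O2 as the terminal oxygen. Each furan is a five-membered ring with one oxygen. Formal charges as drawn: plus on O5, minus on O2. C4 has no hydrogen on it. The other molecule is dimethylamine, `C[NH:7]C`: N7 bears its two methyl groups and H7, and the molecule is neutral.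

Right side, one molecule: `C[N:7](C)[C:4]([O:5][OH:2])(c1ccoc1)c1ccoc1`, a hydroperoxide with no formal charges anywhere. Two bonds are new. C4-N7 forms between the carbon of the carbonyl oxide and the amine nitrogen. O2-H7 forms at the terminal oxygen. One bond is gone: N7-H7 breaks, and H7 passes from N7 to O2. C4-O5 drops to a single bond. In the product C4 has four single bonds: to N7, to O5 and to one carbon of each furan ring. N7 has three carbons on it, the two methyl carbons and C4, and no hydrogen. O5 links C4 to O2, and O2 ends the chain with the former H7 on it.

The energies are electronic, in the gas phase; by reaction energy is meant the difference between the separate, relaxed molecules of the two sides; the geometries come from B3LYP-D3(BJ)/def2-SVP and stay the same at both levels. This step's reaction energy is -35.7 kcal/mol at M06-2X/def2-TZVP and -35.9 kcal/mol at ωB97M-V/def2-TZVP: a shift of -0.2 kcal/mol. For this class (41 counted steps), the shift has a median of +0.9 kcal/mol, eight of ten from +0.4 kcal/mol to +1.6 kcal/mol; this step is among those counted and lies under that span. As to a further step of the class, the class's rule gives that step's reaction energy at ωB97M-V/def2-TZVP as the one at M06-2X/def2-TZVP plus 0.9 kcal/mol, with a margin of 0.7 kcal/mol, as far as that span reaches from the median; it is the shift's spread that the margin measures: how near either level comes to the true value is another matter; a margin of more than half the median (0.7 kcal/mol on 0.9 kcal/mol) leaves the sign of the shift settled in eight cases of ten and its size open between +0.4 kcal/mol and +1.6 kcal/mol: what carries over is which way, not how far. On this step: -35.7 kcal/mol plus 0.9 kcal/mol gives -34.8 kcal/mol; the value computed at ωB97M-V/def2-TZVP is -35.9 kcal/mol; the difference, 1.1 kcal/mol, is outside the margin; without the median shift the two values lie 0.2 kcal/mol apart: on this step the rule widens the gap.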